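Notes to self, on this step: `CC(=O)/[CH:6]=[N+:7](/C)[O-:1].C[C:9](C)=[CH:4]C(F)(F)F>>CC(=O)[C@@H:6]1[N:7](C)[O:1][C@H:4](C(F)(F)F)[C:9]1(C)C`. Two bonds have to be made, C6-C9 and O1-C4. Nothing drawn here breaks outright: C6-N7 drops to a single bond, and C9-C4 drops to a single bond. The step drawn here, read from left to right, is a 1,3-dipolar cycloaddition of a nitrone to an alkene. On the nitrone, C6 carries the non-reacting carbonyl group and N7 carries a methyl group, with the positive formal charge on N7 and the negative one on O1. On the alkene, C9 carries two methyl groups and C4 carries the trifluoromethyl group. The product ring as drawn runs C6, N7, O1, C4, C9 and back to C6, five atoms, and it carries no formal charges.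

The saddle point and the minima on both sides were optimised at B3LYP-D3(BJ)/def2-SVP, and every other level in these notes is a single point on those geometries. At that saddle point the reacting atoms form a ring of five atoms, and the shape is exo, with the carbonyl group on C6 s-trans to the reacting C6-N7 double bond. What do I want to keep hold of? How high is the barrier at each level? How far does each number lie from the one at the geometry's own level? And where does the reaction energy land?

For these notes, what follows is electronic energy at B3LYP-D3(BJ)/def2-SVP in the gas phase, with each barrier counted from the separated molecules, wherever nothing else is named. The calculation starts me off with an 11.7 kcal/mol barrier in electronic energy above the separated molecules at B3LYP-D3(BJ)/def2-SVP in the gas phase. The single point with another basis set yields a 12.0 kcal/mol barrier in electronic energy above the separated molecules at B3LYP-D3(BJ)/6-31G(d)//B3LYP-D3(BJ)/def2-SVP in the gas phase. That same basis set under a different functional yields a 13.1 kcal/mol barrier in electronic energy above the separated molecules at M06-2X/6-31G(d)//B3LYP-D3(BJ)/def2-SVP in the gas phase. Two further functionals, each with its own basis set, close the list, and the first of them yields a 17.9 kcal/mol barrier in electronic energy above the separated molecules at ωB97M-V/def2-TZVP//B3LYP-D3(BJ)/def2-SVP in the gas phase. The remaining single point yields an 18.0 kcal/mol barrier in electronic energy above the separated molecules at ωB97X-D/6-311+G(d,p)//B3LYP-D3(BJ)/def2-SVP in the gas phase.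

Now the reaction energies. For the geometry's own level I note a reaction energy that comes to -23.8 kcal/mol in electronic energy between the separate, relaxed molecules of the two sides at B3LYP-D3(BJ)/def2-SVP in the gas phase. The single point with another basis set has a reaction energy that comes to -24.3 kcal/mol in electronic energy between the separate, relaxed molecules of the two sides at B3LYP-D3(BJ)/6-31G(d)//B3LYP-D3(BJ)/def2-SVP in the gas phase. The different functional on that basis set has a reaction energy that comes to -35.1 kcal/mol in electronic energy between the separate, relaxed molecules of the two sides at M06-2X/6-31G(d)//B3LYP-D3(BJ)/def2-SVP in the gas phase. Next on my list stands a reaction energy that comes to -29.1 kcal/mol in electronic energy between the separate, relaxed molecules of the two sides at ωB97M-V/def2-TZVP//B3LYP-D3(BJ)/def2-SVP in the gas phase. The list ends with a reaction energy that comes to -26.1 kcal/mol in electronic energy between the separate, relaxed molecules of the two sides at ωB97X-D/6-311+G(d,p)//B3LYP-D3(BJ)/def2-SVP in the gas phase.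

Now each barrier against the one at the geometry's own level, in the same order. For the single point with another basis set, from B3LYP-D3(BJ)/def2-SVP to B3LYP-D3(BJ)/6-31G(d)//B3LYP-D3(BJ)/def2-SVP the barrier, counted from the separated molecules, moves by 0.3 kcal/mol: the two values count as about the same; both barriers are in electronic energy in the gas phase. For the different functional on that basis set, from B3LYP-D3(BJ)/def2-SVP to M06-2X/6-31G(d)//B3LYP-D3(BJ)/def2-SVP the barrier, counted from the separated molecules, rises by 1.4 kcal/mol; both barriers are in electronic energy in the gas phase. Then, for the third single point, from B3LYP-D3(BJ)/def2-SVP to ωB97M-V/def2-TZVP//B3LYP-D3(BJ)/def2-SVP the barrier, counted from the separated molecules, rises by 6.2 kcal/mol; both barriers are in electronic energy in the gas phase. And for the remaining one, from B3LYP-D3(BJ)/def2-SVP to ωB97X-D/6-311+G(d,p)//B3LYP-D3(BJ)/def2-SVP the barrier, counted from the separated molecules, rises by 6.3 kcal/mol; both barriers are in electronic energy in the gas phase.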